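What can be read off the drawings alone? The diene `CC[C:6]1=[CH:9][CH:1]=[CH:3]C1` is a five-membered ring that carries an ethyl group on C6, one of its two outer diene carbons; the other outer carbon, C3, bears only hydrogen. The alkene `N#C/[CH:5]=[CH:2]/C#N` has a cyano group on each of C5 and C2, on opposite sides of the double bond. Two bonds form, C6-C5 and C3-C2, and the product `CC[C@@:6]12[CH:9]=[CH:1][C@@H:3](C1)[C@@H:2](C#N)[C@@H:5]2C#N` has its ring double bond between C9 and C1. At the transition state the reacting atoms make a ring of six.

How high should the climb be? The forecaster reasoned that a cyclic diene already has its ends locked in the reactive arrangement, so that the cost of reaching the saddle point would be small. It reasoned that the two cyano groups would bring the empty orbital of the alkene down and so ease the step. The ethyl group on C6 was expected to add somewhat to the barrier, because a quaternary carbon is being made there. For the reaction energy, the forecaster argued that two sigma bonds made at the expense of two pi bonds should release much energy, and that trading a trisubstituted alkene for a disubstituted one should take a small amount back.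

Before any number, what convention is in force? Throughout, the level is ωB97M-V/def2-TZVP//B3LYP-D3(BJ)/def2-SVP in the gas phase and the energies are given in electronic energy, unless something else is named; a barrier is counted from the separated molecules. With that fixed, the saddle point stands at a barrier in electronic energy above the separated molecules at ωB97M-V/def2-TZVP//B3LYP-D3(BJ)/def2-SVP in the gas phase that comes to 8.2 kcal/mol. On this height, the blind forecast of 14.5 kcal/mol for the barrier in electronic energy above the separated molecules at ωB97M-V/def2-TZVP//B3LYP-D3(BJ)/def2-SVP in the gas phase came out 6.3 kcal/mol too high. The two sides of the equation are separated by a reaction energy in electronic energy between the separate, relaxed molecules of the two sides at ωB97M-V/def2-TZVP//B3LYP-D3(BJ)/def2-SVP in the gas phase that comes to -34.3 kcal/mol. The blind forecast of -32.0 kcal/mol for the reaction energy in electronic energy between the separate, relaxed molecules of the two sides at ωB97M-V/def2-TZVP//B3LYP-D3(BJ)/def2-SVP in the gas phase came out 2.3 kcal/mol too high.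

Is that bare figure the only barrier one may quote? What does vibration in the ground state do to it? In the calculation, going from electronic energy to electronic energy with zero-point energy at B3LYP-D3(BJ)/def2-SVP in the gas phase raises the barrier, counted from the separated molecules, by 2.0 kcal/mol. The enthalpy of activation is the difference in enthalpy between the transition state and the starting molecules, that is, the electronic energy with zero-point and thermal terms included. For this kind, going from electronic energy to enthalpy at B3LYP-D3(BJ)/def2-SVP in the gas phase raises the barrier, counted from the separated molecules, by 1.2 kcal/mol. What happens at the next stage? Here going from electronic energy to free energy (harmonic, 1 atm) at B3LYP-D3(BJ)/def2-SVP in the gas phase raises the barrier, counted from the separated molecules, by 15.0 kcal/mol. Does the handling of the soft vibrations matter? With the other treatment the computed result is a barrier in free energy (low modes after Grimme, 1 atm) above the separated molecules at ωB97M-V/def2-TZVP//B3LYP-D3(BJ)/def2-SVP in the gas phase that comes to 23.6 kcal/mol. Which standard state is meant remains to be asked, and changing it leaves a barrier in free energy (low modes after Grimme, 1 M) above the separated molecules at ωB97M-V/def2-TZVP//B3LYP-D3(BJ)/def2-SVP in the gas phase that comes to 21.7 kcal/mol.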